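`COC(OC)[C:7]#[N+:1][N-:8][C:9](OC)=[O:3]>>COC(OC)[c:7]1[o:3][c:9](OC)[n:8][n:1]1`

`CO[C:9](=[O:3])[N-:8][N+:1]#[C:7]c1ccc(C(F)(F)F)cc1>>CO[c:9]1[o:3][c:7](-c2ccc(C(F)(F)F)cc2)[n:1][n:8]1`

Each of the two reactions drawn here, read from left to right, is a ring closure of an N-acyl nitrile imine to a 1,3,4-oxadiazole.

What stays the same in both reactions is the reacting chain: the atoms C7, N1, N8, C9 and O3, linked in that order. C7 is triply bonded to N1, which carries a formal positive charge. N8, the next atom along, carries a formal negative charge and is bonded to C9. C9 in turn holds a methoxy group and the double-bonded O3, and that methoxy group stays on C9 throughout. The one new bond is C7-O3, which joins the two ends of the chain and closes a ring. No bond is drawn as breaking. In the same step, C9-O3 drops to a single bond and N8-C9 rises to a double bond, while C7-N1, triple in the reactant, becomes a bond of the ring.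

The one group that is changed sits directly on C7, the carbon that receives the new bond. In the dimethoxymethyl member, C7 carries a carbon bearing two methoxy groups and one hydrogen. In the 4-(trifluoromethyl)phenyl member, C7 carries a benzene ring, and the trifluoromethyl group stands on the ring carbon opposite the point of attachment. Each product is a neutral five-membered oxadiazole ring of two carbons, two nitrogens and one oxygen, with the methoxy group on one ring carbon and the varied group on the other.

The numbers compared are electronic energies in the gas phase; no structure is optimised anew for either level: the geometries are those of B3LYP-D3(BJ)/def2-SVP; two barriers that lie 1.0 kcal/mol or less apart count as too close to call; a barrier means, for both members, the height above the reactant at its lowest located minimum.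

At B3LYP-D3(BJ)/def2-SVP one finds a barrier of 12.2 kcal/mol for the dimethoxymethyl member and of 9.2 kcal/mol for the 4-(trifluoromethyl)phenyl member: the 4-(trifluoromethyl)phenyl member has the lower barrier, by 3.0 kcal/mol.

The barriers at B3LYP-D3(BJ)/def2-TZVP are 11.4 kcal/mol for the dimethoxymethyl member and 8.9 kcal/mol for the 4-(trifluoromethyl)phenyl member: the two lie 2.5 kcal/mol apart, and the 4-(trifluoromethyl)phenyl member has the lower barrier.

Set against B3LYP-D3(BJ)/def2-SVP, B3LYP-D3(BJ)/def2-TZVP moves the dimethoxymethyl member's barrier by -0.8 kcal/mol and the 4-(trifluoromethyl)phenyl member's by -0.3 kcal/mol; with its sign, as the 4-(trifluoromethyl)phenyl member's barrier less the dimethoxymethyl member's, the gap reads -3.0 kcal/mol and then -2.5 kcal/mol: a move of 0.5 kcal/mol.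

Over 56 counted pairs, made of 53 reactions of this class, barriers move by 0.2 kcal/mol in the median, gaps by 0.3 kcal/mol, each taken without its sign; in eight of ten pairs the gap moves by 0.4 kcal/mol at most; the order that is called at B3LYP-D3(BJ)/def2-SVP, in 28 pairs, stands at B3LYP-D3(BJ)/def2-TZVP in 28, is turned round in none and is too close to call in none; this pair is one of those counted.

Turning to a further pair of the class, carry the gap over from B3LYP-D3(BJ)/def2-SVP to B3LYP-D3(BJ)/def2-TZVP unchanged and allow 0.4 kcal/mol, which covers eight cases of ten; a single barrier moves no further here than a gap: 0.2 kcal/mol in the median against 0.3 kcal/mol; the 0.4 kcal/mol comes from the spread of the gaps' moves and says nothing of the error of either level.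

Here the gap moves by 0.5 kcal/mol, which is beyond the allowance of 0.4 kcal/mol; the 4-(trifluoromethyl)phenyl member has the lower barrier at B3LYP-D3(BJ)/def2-SVP and at B3LYP-D3(BJ)/def2-TZVP alike: the order holds.

How often such an estimate holds was counted on some computed cases of the class; for further cases it may hold less often.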